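Read as drawn, `C[SiH:1](C)[C@@H:9]1[CH:3]=[CH:4][CH:8]=[C:7]1c1cccc(Cl)c1>>C[SiH:1](C)[C@:7]1(c2cccc(Cl)c2)[CH:9]=[CH:3][CH:4]=[CH:8]1` carries a dimethylsilyl group on C9 of a five-membered carbon ring and a meta-chlorophenyl group on C7, the ring atom directly bonded to C9. The step drawn here, read from left to right, is a [1,5]-sigmatropic shift of a silyl group around a cyclopentadiene ring.

In the reactant, Si1 bears two methyl groups and one hydrogen, and its fourth bond goes to C9. C9 is the one saturated carbon of the ring: besides Si1 it bears a hydrogen, and its two ring neighbours are C3 and C7. The other four ring atoms make up the diene, with one double bond between C3 and C4, another between C7 and C8, and a single bond between C4 and C8. C3, C4 and C8 each bear one hydrogen. C7 bears the aryl ring in place of a hydrogen, and that ring carries its chlorine at a position meta to the bond to C7.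

Two bonds to silicon change in this step: Si1-C9 breaks and Si1-C7 forms. The methyl groups and the hydrogen stay on Si1, and the aryl ring stays on C7. Within the five-membered ring, C9-C3 rises to a double bond and C8-C4 rises to a double bond, while C7-C8 drops to a single bond and C4-C3 drops to a single bond. The product is a cyclopentadiene ring whose saturated carbon is now C7, which bears both Si1 and the meta-chlorophenyl group, and C9 is now a doubly bonded ring carbon with its one hydrogen.

Geometries from B3LYP-D3(BJ)/def2-SVP; on them electronic energies in the gas phase, barriers from the reactant at its lowest located minimum. Between B3LYP-D3(BJ)/def2-SVP and ωB97M-V/def2-TZVP this step's barrier moves by -2.3 kcal/mol: from 17.3 kcal/mol to 15.0 kcal/mol. Eight of ten of the 212 steps of its class computed alike show a move between -2.6 kcal/mol and -1.3 kcal/mol, with a median of -1.7 kcal/mol: this step lies inside that span. Add the class's median to a barrier at B3LYP-D3(BJ)/def2-SVP: in eight of ten or more of these steps the sum lay within 0.9 kcal/mol of the barrier at ωB97M-V/def2-TZVP; on a next step of the class allow for as much. On this step itself 17.3 kcal/mol with the median added gives 15.6 kcal/mol, 0.6 kcal/mol from the 15.0 kcal/mol at ωB97M-V/def2-TZVP: within that allowance.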